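In the drawing `COC(OC)[C:6]([N-:1][N+:7]#[C:10]C)=[C:3](C)[CH3:4]>>COC(OC)/[C:6](=[N:1]/[N:7]=[CH:10]/C)[C:3](C)=[CH2:4]`, C10 bears a methyl group and is triply bonded to N7, while C4 is a methyl carbon on C3, which also bears another methyl group. As drawn, from left to right, this step is a [1,6] shift of hydrogen from a methyl group, cis to the dipole on the far carbon of the vinyl group, to the nitrile carbon of an N-vinyl nitrile imine, giving an azine. This shift is one of two rival steps of this nitrile imine, and this calculation does not show it to beat the other, ring closure to a 4H-pyrazole. The reactant `C[C:10]#[N+:7][N-:1][C:6](=[C:3](C)[CH3:4])C(OC)OC` is the nitrile imine: N7, with a formal positive charge, links C10 to N1, which carries a formal negative charge. N1 stands on C6, and C6 also bears a dimethoxymethyl group and is doubly bonded to C3. The product `[CH2:4]=[C:3](C)/[C:6](=[N:1]\[N:7]=[CH:10]\C)C(OC)OC` is the azine. The new bond on the product side is H4-C10, and the bond that is gone is H4-C4: H4 passes from C4 to C10, which then bears the former H4 and its methyl group. C4 is a methylene end in the product, and C4-C3 rises to a double bond. C3-C6 drops to a single bond, and C6-N1 rises to a double bond. N7-C10, triple in the reactant, is a double bond in the product. The formal charges on N1 and N7 are gone, and the product is neutral as drawn. By reaction energy is meant the difference between the reactant and the product, each at its lowest located minimum; the geometries come from B3LYP-D3(BJ)/def2-SVP and stay the same at both levels; the comparison is of electronic energies in the gas phase. For this step the calculation gives a reaction energy of -23.5 kcal/mol at M06-2X/def2-TZVP and of -26.9 kcal/mol at ωB97M-V/def2-TZVP, a shift of -3.4 kcal/mol. Over 99 counted steps of this class, the same change of level shifts the reaction energy by -3.7 kcal/mol in the median, by -5.1 kcal/mol to -2.9 kcal/mol in eight of ten; this step, not one of those counted, lies inside that span. As to a further step of the class, the class's rule gives that step's reaction energy at ωB97M-V/def2-TZVP as the one at M06-2X/def2-TZVP less 3.7 kcal/mol, give or take 1.4 kcal/mol, as far as that span reaches from the median; the margin tells how well the one level can stand in for the other in this class, not how accurate either is. This step by the rule: -23.5 kcal/mol less 3.7 kcal/mol comes to -27.2 kcal/mol, where ωB97M-V/def2-TZVP gives -26.9 kcal/mol; the difference, 0.3 kcal/mol, is inside the margin; taken over unchanged, the value at M06-2X/def2-TZVP would lie 3.4 kcal/mol from the one at ωB97M-V/def2-TZVP.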